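The bonds to be made in `Br[C:3]#[N+:6][O-:5].CN(C)[C:2]#[C:1]C>>CN(C)[c:2]1[o:5][n:6][c:3](Br)[c:1]1C` are C3-C1 and O5-C2, and no bond is drawn as broken outright. C3-N6 and C1-C2 are drawn triple in the reactants and stand as ring bonds in the product. The bromine atom stays on C3, the dimethylamino group on C2 and the methyl group on C1. As drawn, from left to right, this step is a 1,3-dipolar cycloaddition of a nitrile oxide to an alkyne. C3 and C1 become neighbours, as do O5 and C2, so a ring of five atoms closes, running through C2, O5, N6, C3 and C1.

At the saddle point, the reacting atoms form a ring of five atoms. This saddle point and the minima on both sides were optimised at B3LYP-D3(BJ)/def2-SVP in the gas phase, and every other level is a single point on those structures. How high is the barrier to closing this ring? What does each of the other levels give for it, and what for the reaction energy? How far does each barrier stand from the value at the geometry's own level?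

Energies are given in electronic energy at B3LYP-D3(BJ)/def2-SVP in the gas phase and a barrier is counted from the complex of the two partners, unless something else is named. For making the two new bonds, the calculation finds a barrier that comes to 7.8 kcal/mol above the complex of the two partners, in electronic energy at B3LYP-D3(BJ)/def2-SVP in the gas phase. The same saddle point carries a barrier that comes to 7.6 kcal/mol above the complex of the two partners, in electronic energy at B3LYP-D3(BJ)/def2-TZVP//B3LYP-D3(BJ)/def2-SVP in the gas phase. A further single point on it gives a barrier that comes to 8.4 kcal/mol above the complex of the two partners, in electronic energy at PBE0-D3(BJ)/def2-TZVP//B3LYP-D3(BJ)/def2-SVP in the gas phase. Another one yields a barrier that comes to 13.4 kcal/mol above the complex of the two partners, in electronic energy at ωB97M-V/def2-TZVP//B3LYP-D3(BJ)/def2-SVP in the gas phase. The remaining single point comes out with a barrier that comes to 13.2 kcal/mol above the complex of the two partners, in electronic energy at ωB97X-D/def2-SVP//B3LYP-D3(BJ)/def2-SVP in the gas phase.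

Now the other end of the path, the product with its closed ring. The optimised structures give a reaction energy that comes to -85.4 kcal/mol between the minima at the two ends of the path, in electronic energy at B3LYP-D3(BJ)/def2-SVP in the gas phase. The same structures carry a reaction energy that comes to -82.7 kcal/mol between the minima at the two ends of the path, in electronic energy at B3LYP-D3(BJ)/def2-TZVP//B3LYP-D3(BJ)/def2-SVP in the gas phase. A further single point assigns the step a reaction energy that comes to -92.2 kcal/mol between the minima at the two ends of the path, in electronic energy at PBE0-D3(BJ)/def2-TZVP//B3LYP-D3(BJ)/def2-SVP in the gas phase. Another one yields a reaction energy that comes to -92.6 kcal/mol between the minima at the two ends of the path, in electronic energy at ωB97M-V/def2-TZVP//B3LYP-D3(BJ)/def2-SVP in the gas phase. The remaining single point comes out with a reaction energy that comes to -92.1 kcal/mol between the minima at the two ends of the path, in electronic energy at ωB97X-D/def2-SVP//B3LYP-D3(BJ)/def2-SVP in the gas phase.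

Back to the saddle point, taking the levels in the same order. Set against B3LYP-D3(BJ)/def2-SVP, B3LYP-D3(BJ)/def2-TZVP//B3LYP-D3(BJ)/def2-SVP moves the barrier, counted from the complex of the two partners, by 0.2 kcal/mol: the two values count as about the same; both barriers are in electronic energy in the gas phase. For the next level, set against B3LYP-D3(BJ)/def2-SVP, PBE0-D3(BJ)/def2-TZVP//B3LYP-D3(BJ)/def2-SVP moves the barrier, counted from the complex of the two partners, by 0.6 kcal/mol: the two values count as about the same; both barriers are in electronic energy in the gas phase. On the same structures, set against B3LYP-D3(BJ)/def2-SVP, ωB97M-V/def2-TZVP//B3LYP-D3(BJ)/def2-SVP raises the barrier, counted from the complex of the two partners, by 5.6 kcal/mol; both barriers are in electronic energy in the gas phase. Finally, set against B3LYP-D3(BJ)/def2-SVP, ωB97X-D/def2-SVP//B3LYP-D3(BJ)/def2-SVP raises the barrier, counted from the complex of the two partners, by 5.4 kcal/mol; both barriers are in electronic energy in the gas phase.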